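`COC(=O)O[C:8](/[CH:5]=[CH:6]/CCC[CH:4]=[CH2:1])=[CH2:7]`

The bonds to be made are C6-C4 and C7-C1, and three double bonds, C6-C5, C8-C7 and C4-C1, each drop to a single bond, in the reaction as drawn: `COC(=O)O[C:8](/[CH:5]=[CH:6]/CCC[CH:4]=[CH2:1])=[CH2:7]>>COC(=O)O[C:8]1=[CH:5][C@@H:6]2CCC[C@@H:4]2[CH2:1][CH2:7]1`. As drawn, from left to right, this step is an intramolecular Diels-Alder reaction. The reactant is an open chain with a conjugated diene that runs from the methylene end C7 through C8 and C5 to C6, and the double bond C6-C5 is drawn trans. C8 carries a methyl carbonate group through oxygen, and C5 bears one hydrogen. Three methylene groups link C6, which bears one hydrogen, to C4, which also bears one hydrogen. C4 is double-bonded to the methylene end C1 of a terminal alkene. The product is bicyclic: a new six-membered ring holds C8, C5, C6, C4, C1 and C7, and a new five-membered ring holds C6, C4 and the three methylene groups. In the six-membered ring, C5-C8 rises to a double bond, with the methyl carbonate group on C8 and one hydrogen on C5. C6 and C4 are now the ring-fusion carbons, each with one hydrogen, and C1 and C7 are ring methylene groups. At the saddle point the ring fusion at C6-C4 is cis. B3LYP-D3(BJ)/def2-SVP for energies, geometries and harmonic frequencies alike, an ideal gas at 298.15 K and 1 atm; in this class one molecule passes through the saddle point, and barriers count from the reactant at its lowest located minimum. To reach a free energy of activation the electronic barrier is corrected for zero-point energy, for thermal enthalpy and, through minus the temperature times its change, for entropy. This step's barrier: 20.3 kcal/mol in electronic energy, 25.0 kcal/mol in free energy; the correction is +4.7 kcal/mol. Counted over 338 of the class's steps, the correction has a median of +4.1 kcal/mol; the middle four fifths reach from +2.8 kcal/mol to +5.1 kcal/mol; the step told here lies inside that range. With only the electronic barrier of a further step in hand: add 4.1 kcal/mol, keep 1.3 kcal/mol as margin; at least four of five counted steps lay inside. Applied here the rule yields 24.4 kcal/mol, the calculation 25.0 kcal/mol; that leaves 0.6 kcal/mol, which is inside the margin.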